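What sits on the reacting atoms of `c1csc(/[CH:1]=[CH:3]/[CH:7]=[CH2:4])c1.FC(F)[CH:6]=[O:2]>>FC(F)[C@H:6]1[CH2:4][CH:7]=[CH:3][C@H:1](c2cccs2)[O:2]1`? A thiophene ring stands on C1, at one end of the chain C1, C3, C7, C4, and the other end, C4, is a methylene end. On the other partner, C6 is the aldehyde carbon, O2 is its oxygen, and a difluoromethyl group stands on C6. The step drawn here, read from left to right, is a hetero-Diels-Alder reaction of a diene with a heterodienophile. What must change can be read from the drawing. C4-C6 and C1-O2 form, and a ring of six atoms closes. C7-C3 rises to a double bond, while C1-C3, C4-C7 and C6-O2 drop to single bonds.

What can a reader with only these drawings say about the energy? The forecaster reasoned that the thiophene ring would raise the diene's energy and push electron density toward C4. It reasoned that the two fluorines would make C6 strongly electrophilic. The ring should also spread the positive charge building at C1, and that should lower the barrier relative to an unsubstituted diene. The forecaster thought the step would be favourable, but it reasoned that giving up the strong carbonyl pi bond would make it less so than an all-carbon cycloaddition. Saturating C1 should also cost the diene its conjugation with the thiophene ring.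

Now a sceptic must ask what any number refers to. One convention comes first: unless the sentence names something else, read every energy as electronic energy at ωB97M-V/def2-TZVP on geometries from B3LYP-D3(BJ)/def2-SVP in the gas phase and every barrier as measured from the separated molecules.

How high is the saddle point? The calculation finds a 16.7 kcal/mol barrier at ωB97M-V/def2-TZVP//B3LYP-D3(BJ)/def2-SVP in the gas phase, in electronic energy, above the separated molecules. The blind forecast of 22.0 kcal/mol for the barrier in electronic energy above the separated molecules at ωB97M-V/def2-TZVP//B3LYP-D3(BJ)/def2-SVP in the gas phase came out 5.3 kcal/mol too high.

What happens to the figure when the kind of energy changes? With zero-point energy included, the count comes to an 18.8 kcal/mol barrier at ωB97M-V/def2-TZVP//B3LYP-D3(BJ)/def2-SVP in the gas phase, in electronic energy with zero-point energy, above the separated molecules. Enthalpy brings a 17.8 kcal/mol barrier at ωB97M-V/def2-TZVP//B3LYP-D3(BJ)/def2-SVP in the gas phase, in enthalpy, above the separated molecules. Free energy brings a 32.1 kcal/mol barrier at ωB97M-V/def2-TZVP//B3LYP-D3(BJ)/def2-SVP in the gas phase, in free energy (harmonic, 1 atm), above the separated molecules. Treating the low modes separately yields a 33.0 kcal/mol barrier at ωB97M-V/def2-TZVP//B3LYP-D3(BJ)/def2-SVP in the gas phase, in free energy (low modes after Grimme, 1 atm), above the separated molecules.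

A further choice remains. A standard state says at which pressure or concentration each species is counted, and a free energy for dissolved molecules takes a fixed concentration in place of a fixed gas pressure. On that footing the harmonic count stands at a 30.2 kcal/mol barrier at ωB97M-V/def2-TZVP//B3LYP-D3(BJ)/def2-SVP in the gas phase, in free energy (harmonic, 1 M), above the separated molecules. The low-mode count stands at a 31.1 kcal/mol barrier at ωB97M-V/def2-TZVP//B3LYP-D3(BJ)/def2-SVP in the gas phase, in free energy (low modes after Grimme, 1 M), above the separated molecules.

From where should the climb be counted? A second starting point brings a 16.7 kcal/mol barrier at ωB97M-V/def2-TZVP//B3LYP-D3(BJ)/def2-SVP in the gas phase, in electronic energy, above the complex of the two partners. Free energy from that same complex comes to a 19.6 kcal/mol barrier at ωB97M-V/def2-TZVP//B3LYP-D3(BJ)/def2-SVP in the gas phase, in free energy (low modes after Grimme, 1 atm), above the complex of the two partners. Counted from the complex of the two partners the barrier in electronic energy at B3LYP-D3(BJ)/def2-SVP in the gas phase is 3.2 kcal/mol higher than counted from the separated molecules. Keep basis-set superposition in mind: with a double-zeta basis, partners that sit close use each other's basis functions, so the complex and the saddle point both come out a few kcal/mol too low relative to the separated molecules.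

Where does the step lead? The path ends with a -28.8 kcal/mol reaction energy at ωB97M-V/def2-TZVP//B3LYP-D3(BJ)/def2-SVP in the gas phase, in electronic energy, between the minima at the two ends of the path. The geometry level gives a -23.3 kcal/mol reaction energy at B3LYP-D3(BJ)/def2-SVP in the gas phase, in electronic energy, between the minima at the two ends of the path. The separate molecules give a -30.7 kcal/mol reaction energy at ωB97M-V/def2-TZVP//B3LYP-D3(BJ)/def2-SVP in the gas phase, in electronic energy, between the separate, relaxed molecules of the two sides. The blind forecast of -16.0 kcal/mol for the reaction energy in electronic energy between the separate, relaxed molecules of the two sides at ωB97M-V/def2-TZVP//B3LYP-D3(BJ)/def2-SVP in the gas phase came out 14.7 kcal/mol too high.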